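`CC(C)[O-:7].C[S:2](=O)(=O)[N:8]1C[CH2:1]1`

The forecaster thought of a ring opening on seeing the structures: O7 of the isopropoxide should attack the ring carbon C1 from the side opposite N8, and C1-N8 should break in that displacement. Drawn out, the step is `CC(C)[O-:7].C[S:2](=O)(=O)[N:8]1C[CH2:1]1>>CC(C)[O:7][CH2:1]C[N-:8][S:2](C)(=O)=O`. Here partner A is `CC(C)[O-:7]`, which bears O7, and partner B is `C[S:2](=O)(=O)[N:8]1C[CH2:1]1`, which bears C1, S2 and N8. Partner B holds a three-membered ring. Its nitrogen N8 carries the sulfonyl group around S2, and S2 also bears a methyl group. O7 carries the negative charge in partner A. In the drawn product O7 is bonded to C1, the ring is gone, and N8 carries the negative charge while staying attached to S2. So O7-C1 forms and C1-N8 breaks.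

The forecaster reasoned that the sulfonyl group was what made the opening possible. That group should pull electron density from the nitrogen, and the departing sulfonamide anion should be stabilised over the two sulfonyl oxygens. The forecaster judged isopropoxide to be a strong nucleophile. It reasoned that an unsubstituted ring methylene would offer little resistance at the carbon itself.

For the transition state the forecaster pictured an ordinary backside displacement. The forming O7-C1 bond should still be long at that point. The forecaster reasoned that C1-N8 would stretch only moderately from its ring value, since the ring bond should lengthen readily and the leaving group should be good. The forecaster concluded that a strong nucleophile, a stabilised leaving group and a strongly exothermic opening would put the transition state early. It reasoned that opening the ring should lower the barrier relative to an ordinary primary carbon. It expected the solvated anion to push the barrier back up somewhat, and it guessed one figure for the climb from the pre-reaction complex.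

Now to the calculation. The path has a single stage. Start with the forming bond, where the optimised structures give O7-C1 at 1.42 Å at the product end of the path and O7-C1 at 2.22 Å at the transition state. The forecast of 2.05 Å for O7-C1 is 0.17 Å shorter than the calculated value. The bond in the ring comes next, with C1-N8 at 1.48 Å at the reactant end of the path and C1-N8 at 1.76 Å at the transition state. The forecast of 2.00 Å for C1-N8 is 0.24 Å longer than the calculated value.

Charges and bond orders need a convention for these notes: bond orders are Wiberg bond orders in the IAO basis and charges are IAO charges, at B3LYP-D3(BJ)/ma-def2-SVP (with p functions on hydrogen). The attacking oxygen shows a charge of -1.02 e on O7 at the reactant end of the path and a charge of -0.86 e on O7 at the transition state. The ring nitrogen shows a charge of -0.52 e on N8 at the reactant end of the path and a charge of -0.69 e on N8 at the transition state. Counted per molecule, partner A has given up 0.19 e of charge at the transition state, and partner B has taken up 0.19 e of charge at the transition state.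

How far have the bonds got? The saddle point carries an O7-C1 bond order of 0.23 at the transition state and a C1-N8 bond order of 0.61. The link to the sulfonyl group stands at an S2-N8 bond order of 0.89. As shares of the whole change, O7-C1 stands at 24% of its change in bond order, and C1-N8 stands at 36% of its change in bond order. On average the two forming and breaking bonds stand at 30% of their change in bond order. Now the look of the transition state: the blind forecast that the transition state would be early holds: the transition state is early.

Energies come last in these notes. The convention: unless something else is named, an energy here is an electronic energy at ωB97M-V/def2-TZVP on geometries from B3LYP-D3(BJ)/ma-def2-SVP (with p functions on hydrogen) in a conductor-like polarizable continuum model of methanol, and a barrier is counted from the complex of the two partners; the geometries were optimised in that medium too. The separated partners have orbitals to look at, and partner A comes with the HOMO of partner A at -4.8 eV at B3LYP-D3(BJ)/ma-def2-SVP (with p functions on hydrogen). Partner B comes with the LUMO of partner B at 0.2 eV at B3LYP-D3(BJ)/ma-def2-SVP (with p functions on hydrogen). The gap from the HOMO of partner B to the LUMO of partner A at B3LYP-D3(BJ)/ma-def2-SVP (with p functions on hydrogen), 8.5 eV, is larger than the gap from the HOMO of partner A to the LUMO of partner B at B3LYP-D3(BJ)/ma-def2-SVP (with p functions on hydrogen), 5.0 eV. Split into the cost of bending each molecule and what the pair gets back, the 0.1 kcal/mol of electronic energy to distort partner A, the 14.7 kcal/mol of electronic energy to distort partner B and the electronic interaction energy of -7.0 kcal/mol between them add up to the barrier of 7.8 kcal/mol in electronic energy above the separated molecules at B3LYP-D3(BJ)/ma-def2-SVP (with p functions on hydrogen) in a conductor-like polarizable continuum model of methanol. Across the whole step the calculation has a reaction energy of -42.5 kcal/mol in electronic energy between the minima at the two ends of the path at ωB97M-V/def2-TZVP//B3LYP-D3(BJ)/ma-def2-SVP (with p functions on hydrogen) in a conductor-like polarizable continuum model of methanol. The climb that matters for these notes is a barrier in electronic energy above the complex of the two partners at ωB97M-V/def2-TZVP//B3LYP-D3(BJ)/ma-def2-SVP (with p functions on hydrogen) in a conductor-like polarizable continuum model of methanol that comes to 9.9 kcal/mol. The blind forecast of 14.0 kcal/mol for the barrier in electronic energy above the complex of the two partners at ωB97M-V/def2-TZVP//B3LYP-D3(BJ)/ma-def2-SVP (with p functions on hydrogen) in a conductor-like polarizable continuum model of methanol lies 4.1 kcal/mol over the calculated value.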